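`[H]/N=[C:6](\OC)[NH:1][CH:4]=[O:3]`

Two bonds to settle: C6-O3 has to be made and C6-N1 has to be broken in this reaction: `[H]/N=[C:6](\OC)[NH:1][CH:4]=[O:3]>>[H]/N=[C:6](\OC)[O:3]/[CH:4]=[N:1]/[H]`. The steps of one class all share one pattern of changing bonds between the same elements; in this step a carbon-oxygen bond forms, a carbon-nitrogen bond breaks, a carbon-nitrogen single bond becomes a double bond and a carbon-oxygen double bond becomes a single bond; the members are steps that start from one molecule, taken from two public data sets and computed anew. The class takes in which changing bonds share an atom and leaves out all else in a structure; in size the members go up to 10 non-hydrogen atoms.

What is the reactant? It is one open-chain molecule built around C6. You find three things on C6: a double bond to a nitrogen that bears a hydrogen, a methoxy group, and a single bond to N1. N1 carries one hydrogen and links C6 to C4. What sits on C4? One hydrogen and a double bond to O3, so C4 and O3 belong to a formyl group on N1. Two further bonds change their order in the same step: C4-O3 drops to a single bond and N1-C4 rises to a double bond. At the saddle point the reacting atoms C6, N1, C4 and O3 form a ring of four atoms. What is new in the product? C6 now bears O3 where it bore N1, O3 links C6 to C4, and C4 has its double bond to N1, which carries one hydrogen.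

Measured from the minimum at the reactant end of the path, the two barriers share one level, B3LYP-D3(BJ)/def2-SVP in the gas phase, which also gave geometries and harmonic frequencies; in this class one molecule passes through the saddle point. At absolute zero the vibrations still hold energy, the zero-point energy; its change up to the saddle point corrects the electronic barrier. This step's barrier goes from 56.5 kcal/mol in electronic energy to 54.1 kcal/mol with zero-point energy: by -2.4 kcal/mol. 111 steps of the class are counted: their median correction is -2.5 kcal/mol, and four of five run from -2.8 kcal/mol to -1.6 kcal/mol; this step's correction lies inside that range. On a further step of the class take 2.5 kcal/mol off the electronic barrier and keep a margin of 0.9 kcal/mol: that held in at least four of five counted steps. Tried on this step: 56.5 kcal/mol with 2.5 kcal/mol taken off comes to 54.0 kcal/mol; the calculation gives 54.1 kcal/mol: 0.1 kcal/mol off, inside the margin.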